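`C[C:5]1=[CH:1][CH:2]=[C:8](c2cccnc2)[CH2:3][S:10](=O)(=O)[CH2:9]1`

Which bonds have to go in this step? Two of them, C3-S10 and C9-S10, and you can find both in the reaction as drawn: `C[C:5]1=[CH:1][CH:2]=[C:8](c2cccnc2)[CH2:3][S:10](=O)(=O)[CH2:9]1>>C[C:5](/[CH:1]=[CH:2]\[C:8](c1cccnc1)=[CH2:3])=[CH2:9].O=[S:10]=O`. As drawn, from left to right, this step is a cheletropic loss of sulfur dioxide from a 2,7-dihydrothiepine 1,1-dioxide to a hexa-1,3,5-triene whose middle double bond is cis along the chain.

Let us walk round the reactant, atom by atom. What does the ring contain? Start at C5 and go on through C1, C2, C8, C3 and S10 to C9, which is joined back to C5: that makes a seven-membered ring of six carbons and one sulfur. S10 carries two doubly bonded oxygens, and its two remaining bonds run to C3 and C9. The ring holds two carbon-carbon double bonds as drawn, C5 to C1 and C2 to C8, and these are linked through the single bond C2-C1.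

What sits at the reacting atoms? C3 and C9 are both methylene groups, each with two hydrogens, and S10 is the atom between them. Their neighbours differ. Next to C3 stands C8, which bears a pyridine ring, attached at the position meta to the pyridine nitrogen. Next to C9 stands C5, which bears a methyl group. C1 and C2 carry one hydrogen each.

Does any new bond join atoms that were apart? No. The drawn change has two breaking bonds and a shift of the double bonds along the carbon chain. Once C3-S10 and C9-S10 are gone, the six ring carbons form an open chain, running from C3 through C8, C2, C1 and C5 to C9. In that chain, C3-C8, C2-C1 and C5-C9 each rise to a double bond. C8-C2 and C1-C5 each drop to a single bond. The methyl group stays on C5 and the pyridine ring stays on C8, and the two methylene groups become the chain's termini. S10 departs with its two oxygens as a separate molecule of sulfur dioxide.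

Energies are electronic, at B3LYP-D3(BJ)/def2-SVP in the gas phase, counted from the minimum at the reactant end of the path; how far a bond has come means the share made of its change in Wiberg bond order between the path's two ends. This step's barrier is 20.2 kcal/mol and its reaction energy +11.2 kcal/mol. At the saddle point C3-S10 measures 2.54 Å (bond order 0.19) and C9-S10 measures 2.13 Å (bond order 0.42). 60%: so far, on the mean, the two breaking bonds have come at the saddle point; over 106 steps of the class, computed alike, the median is 64%, and the middle eight tenths run from 59% to 67%: this step lies at the lower edge of that span, within a point of its end. Cut in two at their median reaction energy, +12.3 kcal/mol, these steps part so: the less uphill half has its saddle points at a median of 63%, the other half at 65%: 2 points apart, the less uphill half the less far along, but step by step the tie is weak (a correlation of +0.47 between reaction energy and progress; under +0.50): in this class the two halves do not part clearly; this step is of the less uphill half. From class to class: of the 167 classes computed alike, the third whose median reaction energies are the most downhill (-107.9 kcal/mol to -35.0 kcal/mol) has its classes' saddle points at a median of 26%, the middle third 39%, the third at the uphill end (-7.8 kcal/mol to +38.4 kcal/mol) 51%; this step's class, at +12.3 kcal/mol, is of the last third; for related steps textbooks know this direction, the more downhill the earlier the saddle point, as the Hammond postulate. Eight of ten or more of the steps of this step's class keep within 5 points of its median; allow for as much on a next step of the class. With the geometries unchanged, a better level, ωB97M-V/def2-TZVP, gives this step a barrier of 36.8 kcal/mol and a reaction energy of +21.1 kcal/mol. At ωB97M-V/def2-TZVP the median reaction energy for this step's class would be about +22 kcal/mol in place of +12.3 kcal/mol.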